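Start with what hangs on the reacting atoms in `Fc1ccc([C:9]#[N+:1][O-:5])cc1.C[C:2](Cl)=[CH2:8]>>C[C@@:2]1(Cl)[C:9](c2ccc(F)cc2)=[N:1][O:5][CH2:8]1`: C9 carries a para-fluorophenyl ring, C2 carries a methyl group and a chlorine, and C8 is a methylene end with two hydrogens. The step drawn here, read from left to right, is a 1,3-dipolar cycloaddition of a nitrile oxide to an alkene. Two molecules stand on the left. The nitrile oxide `[O-:5][N+:1]#[C:9]c1ccc(F)cc1` has C9 triple-bonded to N1, with a formal plus charge on N1 and a formal minus charge on the terminal oxygen, O5. The alkene `[CH2:8]=[C:2](C)Cl` has its double bond between C2 and C8. One molecule stands on the right: `C[C@:2]1(Cl)[CH2:8][O:5][N:1]=[C:9]1c1ccc(F)cc1`, a five-membered ring of C2, C9, N1, O5 and C8, with no formal charges left. Two bonds form: C9-C2 joins the aryl-bearing carbon to the chlorine-bearing carbon, and O5-C8 joins the oxygen to the methylene end. No bond breaks outright. C9-N1 drops to a double bond, and C2-C8 drops to a single bond. The drawing pairs the ends in one of two possible ways: oxygen with the methylene end, and carbon with the chlorine-bearing end. In the product, C2 is a stereocentre, drawn as a single enantiomer. Each reaction energy is taken between the separate, relaxed molecules of the two sides; both levels are run on one set of geometries, from B3LYP-D3(BJ)/def2-SVP; the comparison is of electronic energies in the gas phase. From M06-2X/def2-TZVP to ωB97M-V/def2-TZVP this step's reaction energy goes from -42.3 kcal/mol to -46.6 kcal/mol: the reaction energy shifts by -4.3 kcal/mol. Within the class, over 1,539 counted steps, the median shift is -4.3 kcal/mol and eight of ten fall between -5.1 kcal/mol and -3.3 kcal/mol; this step, one of those counted, lies inside that span. With a further step of this class in hand, take 4.3 kcal/mol off the value at M06-2X/def2-TZVP, and the result estimates that step's reaction energy at ωB97M-V/def2-TZVP, allowing 1.0 kcal/mol, that span's farthest reach from its median; the margin tells how well the one level can stand in for the other in this class, not how accurate either is. Worked on this step, -42.3 kcal/mol less 4.3 kcal/mol makes -46.6 kcal/mol: the value at ωB97M-V/def2-TZVP, to the tenth.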